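I look at the drawing: `CCS(=O)(=O)[N:7]=[S@:5](CC)[CH2:1][CH3:3]>>[CH2:3]=[CH2:1].CCS(=O)(=O)[NH:7][S:5]CC`. The forecaster reasoned that N7 would be the internal base here and would reach over to take H3 from C3.

The step drawn here, read from left to right, is a syn elimination of a sulfilimine over five centres, the nitrogen taking the beta hydrogen, giving an alkene and a sulfenamide.

I read the atoms. N7 carries the sulfonyl group and is doubly bonded to S5. S5 also holds two ethyl groups. One of them is the reacting ethyl: C1 sits on S5, C3 sits on C1, and H3 sits on C3. Now the changes as drawn. H3-N7 forms. H3-C3 breaks. C1-S5 breaks. C3-C1 rises to a double bond. S5-N7 drops to a single bond. That is my map, and I commit to it.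

Back to the forecast. The forecaster reasoned that the sulfonyl group would weaken N7 as a base. That should raise the barrier somewhat. It argued that N7 would still be a good internal base. It reasoned that the ethyl group would offer no extra stabilisation to the new double bond because C3 bears no further substituent. The forecaster concluded that these points should give one firm figure for the barrier. The forecaster pictured H3 in mid-transfer at the saddle. It expected H3-C3 to be stretched. It expected H3-N7 to be longer than in the product. It also expected H3-N7 to be shorter than H3-C3 at that point. The forecaster judged that the transition state would be central. It should resemble neither end of the path.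

Now I turn to the calculation. How high is the climb? Here the level is ωB97M-V/def2-TZVP//B3LYP-D3(BJ)/def2-SVP in the gas phase, energies are told in electronic energy and a barrier is measured from the reactant at its lowest located minimum, save where something else is named. The barrier in electronic energy above the reactant at its lowest located minimum in the gas phase, always with the saddle point and the minima on both sides as optimised at B3LYP-D3(BJ)/def2-SVP, comes to 21.2 kcal/mol at B3LYP-D3(BJ)/def2-SVP, 32.1 kcal/mol at M06-2X/def2-TZVP, 23.8 kcal/mol at PBE0-D3(BJ)/def2-SVP, 33.1 kcal/mol at ωB97X-D/def2-TZVP and 34.0 kcal/mol at ωB97M-V/def2-TZVP. The blind forecast of 27.0 kcal/mol for the barrier in electronic energy above the reactant at its lowest located minimum at ωB97M-V/def2-TZVP//B3LYP-D3(BJ)/def2-SVP in the gas phase came out 7.0 kcal/mol too low.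

What about the finished step? For the two sides the calculation has a 4.4 kcal/mol reaction energy between the separate, relaxed molecules of the two sides, in electronic energy at ωB97M-V/def2-TZVP//B3LYP-D3(BJ)/def2-SVP in the gas phase.

What does a surrounding continuum do to the barrier? Going from the gas phase to the SMD (solvation model based on density) continuum model of toluene at B3LYP-D3(BJ)/def2-SVP, in electronic energy, raises the barrier, counted from the reactant at its lowest located minimum, by 2.0 kcal/mol. Going from the gas phase to the SMD (solvation model based on density) continuum model of acetonitrile at B3LYP-D3(BJ)/def2-SVP, in electronic energy, raises the barrier, counted from the reactant at its lowest located minimum, by 4.5 kcal/mol.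

Now the saddle itself. I take the bond to nitrogen. The path ends with H3-N7 measuring 1.03 Å at the product end of the path. The optimised saddle has H3-N7 measuring 1.42 Å at the transition state. The forecast of 1.35 Å for H3-N7 came out 0.07 Å too short, which counts as a hit.

Next, the bond that H3 leaves. The path starts with H3-C3 measuring 1.10 Å at the reactant end of the path, and the saddle has H3-C3 measuring 1.29 Å at the transition state. The forecast of 1.40 Å for H3-C3 came out 0.11 Å too long. The forecast that H3-N7 would be shorter than H3-C3 at the saddle did not hold.

I take the carbon-sulfur bond now. The path starts with C1-S5 measuring 1.86 Å at the reactant end of the path, and the saddle has C1-S5 measuring 2.43 Å at the transition state. The reacting atoms stand with an angle H3-C3-C1-S5 of -5° at the transition state.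

Lengths alone leave me one question open. How far has each bond come? I need a scale for that. Charges are IAO charges and bond orders are Wiberg bond orders in the IAO basis, at B3LYP-D3(BJ)/def2-SVP. The saddle has a bond order of 0.36 for H3-N7 at the transition state, a bond order of 0.53 for H3-C3 and a bond order of 0.44 for C1-S5. The carbon pair carries a bond order of 1.38 for C3-C1. The bond order of C1-S5 at the transition state, 0.44, is smaller than that of H3-C3, 0.53.

Two atoms deserve a look for charge. Sulfur has 0.85 e on S5 at the reactant end of the path, and then 0.50 e on S5 at the transition state. Nitrogen has -0.98 e on N7 at the reactant end of the path, and then -0.84 e on N7 at the transition state.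

Now I put the bonds on one scale. H3-N7 has covered 41% of the way to its product bond order. H3-C3 has covered 45% of the way to its product bond order. C1-S5 has covered 49% of the way to its product bond order. At the transition state, H3-C3 and H3-N7 are about equally far along. C1-S5 and H3-C3 are about equally far along at the transition state. The three forming and breaking bonds have made 45% of their change in bond order on average at the transition state. Along the path the bonds change in one stage. The blind forecast that the transition state would be central holds: the transition state is central.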